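Let us begin at the board with the step as drawn: `C(N[C@H](c1cncc([C:2]#[CH:6])c1)CC(O)=O)([C@@H]1CCCN(C1)C(=O)CCC1CCNCC1)=O.C1CCCC([N:9]=[N+:4]=[N-:8])C1>>N([C@H](c1cncc(c1)-[c:2]1[n:8][n:4][n:9](C2CCCCC2)[cH:6]1)CC(=O)O)C(=O)[C@@H]1CCCN(C(CCC2CCNCC2)=O)C1`. On the left we have two molecules. In the substrate, C2 and C6 are the two carbons of the terminal triple bond: C2 carries the pyridine ring, and C6 carries the hydrogen. In the cyclohexyl azide, N9 is bonded to the cyclohexyl ring, N4 is the central nitrogen, and N8 is the terminal one. On the right, C6-N9 and C2-N8 have formed, and a triazole ring stands on the pyridine ring. The carboxylic acid, the amide groups and the piperidine ring appear unchanged on both sides.

This is a cycloaddition of an azide to a terminal alkyne that gives the 1,4-triazole.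

Now we hand these drawings to a forecaster. The forecaster had the drawings, the changing bonds, the method and the questions, but no number. The forecaster reasoned that the azide must bend and that the alkyne must bend at both carbons. It reasoned that this distortion would be the main cost of the barrier. The forecaster judged that the pyridine ring on C2 would help only a little. It assumed that the cyclohexyl group would make the azide an ordinary partner. It thought that contact between the cyclohexyl group and the substrate could lower the value slightly. The forecaster inferred one value for the barrier.

Then it turned to the two new bonds. The forecaster reasoned that the terminal carbon C6 should come close to N9. It thought that the pyridine ring should stabilise any charge or radical character developing on C2. The forecaster concluded that C6-N9 should be the more advanced bond and that C2-N8 should remain longer. The forecaster inferred one value for each of these distances.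

Now we open the calculation. OrbMol v2 (a neural network potential) gave structures and energies. The potential stands in for ωB97M-V with def2-TZVPD. A small network trained on related steps at the potential's target DFT level corrected geometries and energies alike. The zero is the separated molecules, with gas-phase electronic energy.

Across the arrow we write down a reaction energy of -76.2 kcal/mol between the isolated, relaxed molecules of the two sides. For the climb to the saddle point we write down a barrier of 19.0 kcal/mol. The blind guess of 21.0 kcal/mol for the barrier lies 2.0 kcal/mol over the calculated value. The path was followed from one starting conformer.

How far have the bonds changed at the transition state? Charges and Wiberg bond orders stem from GFN2-xTB. The two new bonds show a bond order of 0.27 for C6-N9 at the transition state and a bond order of 0.24 for C2-N8. The alkyne carbons have a bond order of 2.53 for C6-C2. Within the azide we see a bond order of 1.47 for N9-N4 and a bond order of 2.10 for N4-N8.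

Let us put the distances on the board, beginning with the product: it has C6-N9 measuring 1.35 Å at the path's product end and C2-N8 at 1.36 Å at the path's product end. Over at the transition state we have C6-N9 measuring 2.09 Å in the transition state. The forecast of 2.04 Å for C6-N9 is 0.05 Å shorter than the calculated value. The other new bond comes with C2-N8 of length 2.22 Å at the saddle point. The forecast of 2.19 Å for C2-N8 is 0.03 Å shorter than the calculated value.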